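`FC(F)(F)C(F)(F)[C:7]([CH2:2][CH2:1][CH:9]=[CH2:3])=[CH2:6]`

The ring in which the bonds change has six atoms at the saddle point, C1, C2, C7, C6, C3 and C9 in that order around a boat, and it belongs to this reaction: `FC(F)(F)C(F)(F)[C:7]([CH2:2][CH2:1][CH:9]=[CH2:3])=[CH2:6]>>FC(F)(F)C(F)(F)[C:7](=[CH2:2])[CH2:6][CH2:3][CH:9]=[CH2:1]`. The reactant is an open chain with a double bond at each end. C6 is the methylene end of one double bond, and C7, its inner carbon, bears the pentafluoroethyl group. C3 is the methylene end of the other double bond, and C9, its inner carbon, bears one hydrogen. Two methylene groups, C1 and C2, stand between C9 and C7, and this arrangement makes the diene a substrate for a Cope rearrangement.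

Cut the chain in thought between C1 and C2, and two three-carbon units appear: C2, C7 and C6 on one side, C1, C9 and C3 on the other. Each unit has its double bond at the outer end. Joining these outer ends is the one new connection: C3-C6 forms, and C1-C2 breaks. Each unit then has to rearrange its double bond. C7-C6 drops to a single bond, and C2-C7 rises to a double bond. Likewise C3-C9 drops to a single bond, and C9-C1 rises to a double bond. C7 stays bonded to C2 and to C6 in both structures, and C9 stays bonded to C1 and to C3. No hydrogen moves, and no atom carries a formal charge on either side. The product has the pentafluoroethyl group on C7 again, now with C2 as the methylene end of its double bond. Without the labels, both sides are one compound, `C=CCCC(=C)C(F)(F)C(F)(F)F`. The remaining question is the height of the barrier to this boat.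

No structure was relaxed in a solvent: each number there rests on single points at the gas-phase geometries and is set against the gas phase; energies are electronic, at B3LYP-D3(BJ)/def2-SVP, the barrier counted from the minimum at the reactant end of the path; 0.5 kcal/mol or less counts as about the same. The calculation finds a barrier of 37.2 kcal/mol in the gas phase for the boat saddle point. With the conductor-like model, acetonitrile lowers the barrier by 0.2 kcal/mol; toluene lowers it by 0.1 kcal/mol: both count as about the same as in the gas phase. With SMD, acetonitrile lowers the barrier by 0.4 kcal/mol; toluene lowers it by 0.2 kcal/mol: both count as about the same as in the gas phase. The conductor-like model and SMD lie within 0.5 kcal/mol of each other in the barrier, for each solvent. Charges are IAO charges. The labelled atoms are C1, C2, C3, C6, C7 and C9, the carbons of the diene chain, and at them C3-C6 forms, C1-C2 breaks, C9-C1 and C2-C7 rise to double bonds, and C3-C9 and C7-C6 drop to single bonds. Signs aside, the labelled atoms bear about as much charge at the transition state as at the reactant end of the path. Of every 100 steps computed alike whose labelled atoms bear about as much charge, signs aside, at the transition state, acetonitrile in the conductor-like model lowers the barrier in 51, leaves it about the same in 33 and raises it in 16: this step is one of the 33 with about the same barrier; in SMD acetonitrile leaves this step's barrier about the same.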